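Start with what sits around the reacting atoms in `c1ccc(/[N:1]=[CH:2]/[C:5]2=[C:6]([CH3:4])CCC2)cc1`. N1 carries a phenyl ring. C4 is a methyl group on the ring carbon C6, and H4 is one of its three hydrogens. On the other side of the arrow stands `c1ccc([NH:1]/[CH:2]=[C:5]2/CCC[C:6]2=[CH2:4])cc1`. The step drawn here, read from left to right, is a [1,5] sigmatropic shift of hydrogen from a methyl group, cis to the imine carbon and facing the lone pair of nitrogen, to the nitrogen of a 1-azadiene, giving a dienamine.

What is the reactant, then? It is an imine whose carbon C2 is joined to C5, and C5 and C6 are the two alkene carbons of a ring. That ring has five carbon atoms. Count along the chain from N1 and you pass C2, C5 and C6 to reach C4, the atom that holds H4.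

Which bonds are new on the product side, and which are gone? H4-N1 forms and H4-C4 breaks. And the chain between them? C4-C6 rises to a double bond, and C6-C5 drops to a single bond. C5-C2 rises to a double bond, and C2-N1 drops to a single bond.

What is the product? It is a dienamine. N1 has no hydrogen in the reactant, and in the product H4 is its one hydrogen. C4 is now a methylene end with two hydrogens. Each of the two double bonds C4-C6 and C5-C2 has one end in the ring, on the neighbouring atoms C6 and C5. Neither molecule carries a formal charge.

Energies, geometries and harmonic frequencies alike come from B3LYP-D3(BJ)/def2-SVP, gas phase; both reaction energies are taken between the reactant and the product, each at its lowest located minimum, the reactant side's energy being taken off the product side's; throughout this class one molecule becomes another. The correction of this step is +0.9 kcal/mol: its reaction energy is 4.8 kcal/mol in electronic energy and 5.7 kcal/mol with zero-point energy. Every vibration keeps some energy even at absolute zero, its zero-point energy; no molecule is gained or lost here, so the correction reflects stiffer or softer vibrations, not more or fewer of them. Leaving the class aside and counting all 14,077 computed steps in which one molecule becomes another, none larger than 26 non-hydrogen atoms, 0.0 kcal/mol is the median correction, and from -0.9 kcal/mol to +1.8 kcal/mol lie four in five; where no class is known, nothing is added to the electronic reaction energy; keep a margin of 1.8 kcal/mol. Set apart as this class, 71 counted steps show a median correction of +0.9 kcal/mol, with +0.8 kcal/mol to +1.2 kcal/mol for four in five; the step told here stands inside that range. The class's rule gives a further step's reaction energy with zero-point energy as its electronic reaction energy plus 0.9 kcal/mol, give or take 0.3 kcal/mol (how far that range reaches from its median); the two margins come from how far the corrections scatter; the error of the level itself is in neither. Here the rule by the count of molecules leaves 4.8 kcal/mol as it stands, and the calculation gives 5.7 kcal/mol: a gap of 0.9 kcal/mol, inside that rule's margin of 1.8 kcal/mol. With the class's median, 4.8 kcal/mol plus 0.9 kcal/mol, the estimate for this step, 5.7 kcal/mol, meets the computed value to the tenth; on this step the class's rule is the closer of the two.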